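`COC(=O)[N:3]=[N+:6]=[N-:7].COCC[C:8]#[CH:1]`

Start with what sits on the reacting atoms. On the azide, N3 carries a methoxycarbonyl group, N6 is the middle nitrogen, and N7 is the bare terminal nitrogen. On the alkyne, C1 is the terminal carbon and holds a hydrogen, while C8 carries a two-carbon chain ending in a methoxy group. The reaction as drawn is `COC(=O)[N:3]=[N+:6]=[N-:7].COCC[C:8]#[CH:1]>>COCC[c:8]1[n:7][n:6][n:3](C(=O)OC)[cH:1]1`. The step drawn here, read from left to right, is a 1,3-dipolar cycloaddition of an azide to an alkyne.

Two new bonds are drawn: N3-C1 forms and N7-C8 forms. The product has a five-membered ring of three nitrogens and two carbons, with the methoxycarbonyl group on one ring nitrogen and the methoxy-ending chain on a ring carbon.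

As a chemist planning to use this step, I have two plain questions. How high is the climb to the saddle point, and how much does that number depend on the level of theory? The saddle point and the minima on both sides were optimised at B3LYP-D3(BJ)/def2-SVP, and every other level here is a single-point energy on those geometries. The setting, unless another is named: electronic energy, B3LYP-D3(BJ)/def2-SVP, the gas phase, with a barrier measured from the separated molecules.

For this azide and alkyne, the calculation starts from a 16.6 kcal/mol barrier at B3LYP-D3(BJ)/def2-SVP in the gas phase, in electronic energy, above the separated molecules. The next level, applied to the saddle point, yields a 21.4 kcal/mol barrier at M06-2X/6-31G(d)//B3LYP-D3(BJ)/def2-SVP in the gas phase, in electronic energy, above the separated molecules. The third level returns a 25.2 kcal/mol barrier at ωB97X-D/def2-TZVP//B3LYP-D3(BJ)/def2-SVP in the gas phase, in electronic energy, above the separated molecules.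

Now the other end of the path: how does the product stand against the starting azide and alkyne? The computed answer begins with a reaction energy of -69.7 kcal/mol at B3LYP-D3(BJ)/def2-SVP in the gas phase, in electronic energy, between the separate, relaxed molecules of the two sides. The second level yields a reaction energy of -74.1 kcal/mol at M06-2X/6-31G(d)//B3LYP-D3(BJ)/def2-SVP in the gas phase, in electronic energy, between the separate, relaxed molecules of the two sides. The third level returns a reaction energy of -66.9 kcal/mol at ωB97X-D/def2-TZVP//B3LYP-D3(BJ)/def2-SVP in the gas phase, in electronic energy, between the separate, relaxed molecules of the two sides.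

How does each barrier stand against the one from the level of the geometry? From B3LYP-D3(BJ)/def2-SVP to M06-2X/6-31G(d)//B3LYP-D3(BJ)/def2-SVP the barrier, counted from the separated molecules, rises by 4.8 kcal/mol; both barriers are in electronic energy in the gas phase. For the remaining level, from B3LYP-D3(BJ)/def2-SVP to ωB97X-D/def2-TZVP//B3LYP-D3(BJ)/def2-SVP the barrier, counted from the separated molecules, rises by 8.6 kcal/mol; both barriers are in electronic energy in the gas phase.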